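Student: Looking at `COC[C:2]#[N+:9][CH-:1]/[C:4](C(F)(F)F)=[N:8]/C>>COC[c:2]1[n:8](C)[c:4](C(F)(F)F)[cH:1][n:9]1`, what has to happen for this chain to close, and how high is the climb?

Tutor: Let us walk along the chain as drawn. C2 carries the methoxymethyl group and is joined to N9 by a triple bond, and N9 bears the formal plus charge. N9 is joined to C1, a carbon with one hydrogen and the formal minus charge. C1 is joined to C4, which carries the trifluoromethyl group and is double-bonded to N8. N8 carries a methyl group, and it stands at one end of the chain with C2 at the other, so both reacting atoms bear a substituent.

As drawn, from left to right, this step is a ring closure of a C-imidoyl nitrile ylide to an imidazole.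

One new bond is drawn: C2-N8 forms. No bond breaks as drawn. The product ring has five atoms, and neither formal charge remains in it. C2 keeps its methoxymethyl group, C4 its trifluoromethyl group, N8 its methyl group and C1 its hydrogen.

That leaves several open questions. How far apart are C2 and N8 at the transition state? How much of the new bond exists there? What has happened to the bonds beside it? Does charge shift at the two ends of the new bond?

Bond orders are Wiberg bond orders in the IAO basis and charges are IAO charges, at B3LYP-D3(BJ)/def2-SVP.

Take the distance to begin with. The optimised structure has C2-N8 measuring 2.61 Å at the transition state, against C2-N8 measuring 1.38 Å at the product end of the path. C2-N8 has covered 8% of the way to its product bond order at the transition state, with C2-N8 with a bond order of 0.19.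

And the neighbouring bonds? The calculation has C1-C4 with a bond order of 1.18, C2-N9 with a bond order of 2.09 and C4-N8 with a bond order of 1.70.

Now the charges at the two ends of the new bond. The carbon end has C2 with a charge of 0.01 e at the reactant end of the path, then C2 with a charge of 0.08 e at the transition state. The nitrogen end has N8 with a charge of -0.29 e at the reactant end of the path, then N8 with a charge of -0.31 e at the transition state.

Where on the path does this structure lie? This is an early transition state.

Now your question about the climb. Here the level is ωB97M-V/def2-TZVP//B3LYP-D3(BJ)/def2-SVP in the gas phase, energies are told in electronic energy and a barrier is measured from the minimum at the reactant end of the path, save where something else is named. The step has a barrier that comes to 1.2 kcal/mol in electronic energy above the minimum at the reactant end of the path at ωB97M-V/def2-TZVP//B3LYP-D3(BJ)/def2-SVP in the gas phase.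

And where does it end? The calculation closes the step with a reaction energy of -66.4 kcal/mol in electronic energy between the minima at the two ends of the path at ωB97M-V/def2-TZVP//B3LYP-D3(BJ)/def2-SVP in the gas phase.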